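`Clc1ccc([N:3]=[N+:8]=[N-:4])cc1.C[C:6]([N+](=O)[O-])=[CH2:7]`

N3-C7 forms and N4-C6 forms, while N3-N8 drops to a single bond and C7-C6 drops to a single bond. The reaction is `Clc1ccc([N:3]=[N+:8]=[N-:4])cc1.C[C:6]([N+](=O)[O-])=[CH2:7]>>C[C@:6]1([N+](=O)[O-])[N:4]=[N:8][N:3](c2ccc(Cl)cc2)[CH2:7]1`. One reactant is para-chlorophenyl azide, `Clc1ccc([N:3]=[N+:8]=[N-:4])cc1`, an unbranched chain of three nitrogen atoms attached to a benzene ring. N3 is the chain atom attached to the ring, N8 is the central atom with a formal positive charge, and N4 is the terminal atom with a formal negative charge. The chlorine atom stands on the ring carbon para to the one bearing N3. The other reactant is an alkene with three carbon atoms, `C[C:6]([N+](=O)[O-])=[CH2:7]`. Its double bond joins C6 and C7. C6 bears a methyl group and a nitro group, and C7 is a methylene end with two hydrogen atoms. The nitro group is attached through its nitrogen atom, which carries a formal positive charge beside one formally negative oxygen atom.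

The product, `C[C@:6]1([N+](=O)[O-])[N:4]=[N:8][N:3](c2ccc(Cl)cc2)[CH2:7]1`, is a triazoline: a five-membered ring of three adjacent nitrogen atoms and two adjacent carbon atoms. Going round this ring, the atoms run N3, N8, N4, C6, C7 and back to N3. The ring's one double bond is drawn between N4 and N8. The para-chlorophenyl group stays on N3, now a ring nitrogen bonded to N8, C7 and the aryl carbon. The methyl group and the nitro group both end up on C6, a ring carbon bonded to N4 and C7; it is a stereocentre, drawn with one configuration. C7 ends up as the ring's methylene group, between C6 and N3. The formal charges of the azide chain are gone from the ring, and the nitro group keeps its own pair.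

For this reaction's class there is a card, counted over 46 reactions that we computed ourselves; as drawn, each is a 1,3-dipolar cycloaddition of an azide to an alkene, and each has a path that joins its two ends; all of them are computed here along the path that bonds the substituted carbon of the alkene to the terminal nitrogen of the azide, and pair an azide with a 1,1-disubstituted alkene. A barrier counts from the separated molecules; all energies are electronic, at ωB97M-V/def2-TZVP//B3LYP-D3(BJ)/def2-SVP in the gas phase. The card's median barrier is 19.2 kcal/mol, and eight of ten of its barriers lie between 15.7 kcal/mol and 22.0 kcal/mol. How far such an estimate carries, the members show: left out in turn and given the median of the others, they are missed by 2.5 kcal/mol on the mean; for 33% of them the estimate lies within two kcal/mol. Made without this reaction, the estimate is 19.2 kcal/mol. Calculated, the barrier is 16.6 kcal/mol. That lies inside the span of the card's middle eight tenths. The estimate came out 2.6 kcal/mol too high, a miss about as large as the card's mean error of 2.5 kcal/mol. At the saddle point, N3-C7: between 2.02 Å and 2.18 Å in eight of ten of the card's reactions, 2.14 Å by the card's estimate, 2.04 Å in the calculation; N4-C6: between 2.14 Å and 2.28 Å in eight of ten of the card's reactions, 2.18 Å by the card's estimate, 2.19 Å in the calculation. By how far its bonds have changed, this is an early transition state.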